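Which bonds change in the step `N[O:9][C@@H:5]1N[NH:1][C@@H:2]1O>>N[O:9][C@@H:2](O)[CH:5]1N[NH:1]1`, and how high is its barrier?

The ring of atoms in which the bonds change is made up of two carbons, C5 and C2, one nitrogen, N1, and one oxygen, O9: four reacting atoms at the saddle point. A carbon-nitrogen bond forms, a carbon-oxygen bond forms, a carbon-nitrogen bond breaks and a carbon-oxygen bond breaks: this pattern the step shares with the other members of its class, steps that start from one molecule, all from two public data sets, all recomputed at one level. Membership goes by the changing bonds and by which of them share an atom, not by what else the molecule bears; the largest member has 9 non-hydrogen atoms.

The reactant is a saturated four-membered ring of two carbons and two nitrogens. C5 is bonded to C2 and to an unlabelled nitrogen, that nitrogen is bonded to N1, and N1 is bonded to C2. Each ring nitrogen bears one hydrogen. C5 bears one hydrogen and the oxygen O9 outside the ring, and O9 carries an amino group. C2 bears one hydrogen and a hydroxyl group. Both ring carbons are drawn with defined stereochemistry. Two bonds break and two form: C5-O9 breaks, C2-N1 breaks, C5-N1 forms and C2-O9 forms. New in the product is a three-membered ring of C5, N1 and the unlabelled nitrogen. C5 now bears these two nitrogens, one hydrogen and C2, which stands outside the ring. C2 now bears O9 with its amino group, the hydroxyl group and one hydrogen, and it is the one carbon drawn with defined stereochemistry.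

The two barriers are taken from the minimum at the reactant end of the path; one level serves throughout, B3LYP-D3(BJ)/def2-SVP in the gas phase, for geometries and harmonic frequencies too; in this class one molecule passes through the saddle point. The energy that vibrations keep at absolute zero, the zero-point energy, differs between starting point and saddle point: that difference is added to the electronic barrier. -3.6 kcal/mol: that is the correction of this step, whose barrier is 69.5 kcal/mol in electronic energy and 65.9 kcal/mol with zero-point energy. Over 104 counted steps of the class: a median correction of -4.0 kcal/mol, -4.6 kcal/mol to -2.8 kcal/mol for four in five; this step's correction lies inside that range. With only the electronic barrier of a further step in hand: take off 4.0 kcal/mol, keep 1.2 kcal/mol as margin; at least four of five counted steps lay inside. Here: 65.5 kcal/mol with the median correction, 65.9 kcal/mol by the calculation: 0.4 kcal/mol apart, inside the margin.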